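The ring `[cH:10]1[cH:11][cH:1][n:7][n:9][cH:3]1` holds four carbons, each with one hydrogen, and two adjacent nitrogens. N7 sits next to C1 and N9 next to C3. The alkene `C/[CH:8]=[CH:4]/B(OC)OC` has the boron with its two methoxy groups on C4 and a methyl group on C8. The step as drawn is `[cH:10]1[cH:11][cH:1][n:7][n:9][cH:3]1.COB(OC)/[CH:4]=[CH:8]/C>>COB(OC)[C@H:4]1[C@H:3]2[CH:10]=[CH:11][C@H:1]([N:7]=[N:9]2)[C@@H:8]1C`. The step drawn here, read from left to right, is a Diels-Alder reaction of an azine with an alkene.

C1-C8 and C3-C4 are the new bonds. In the drawn product, N7-N9 rises to a double bond and C10-C11 rises to a double bond, while C8-C4 drops to a single bond.

What would one expect from these structures? The forecaster reasoned that the ring would have to give up its ring stabilization at the transition state. The forecaster judged the alkene to be only modestly electron-rich. The barrier should reflect both points.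

For the two new bonds, the forecaster expected C3-C4 to change ahead of C1-C8. It reasoned that boron on C4 could gain help from a weak contact with a ring nitrogen and that C4 would be easier to reach than the methyl-bearing C8. Both bonds should still form in one stage, with no separate intermediate. The transition state should sit in a central place, since much bond formation would be needed on the way to the bicyclic product.

For what comes now, barriers are counted from the complex of the two partners; unless something else is named they are given in electronic energy, in the gas phase, at B3LYP-D3(BJ)/def2-SVP. Throughout, the bond orders are of Wiberg's kind, in the IAO basis and the charges are IAO charges.

Where does the transition state lie? The transition state comes at 56% of the stretch of the path in which the bonds change. Look at the pairs C1 with C8 and C3 with C4: 56% into the stretch of the path in which the bonds change, the electronic energy at B3LYP-D3(BJ)/def2-SVP in the gas phase stands at 30.3 kcal/mol above the complex of the two partners; C1-C8 is 2.05 Å long (bond order 0.47), C3-C4 is 2.14 Å long (0.41).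

How far have the two forming bonds come there? The blind forecast that the transition state would be central holds: the two forming bonds have made 48% of their change in bond order at the transition state, on average: by that measure (under 40% early, over 60% late) it is central; where it lies on the way, in per cent of the stretch, is another measure.

How high is that point? The calculation gives a 30.5 kcal/mol barrier in electronic energy above the complex of the two partners at ωB97M-V/def2-TZVP//B3LYP-D3(BJ)/def2-SVP in the gas phase. Right beside it stands a 30.3 kcal/mol barrier in electronic energy above the complex of the two partners at B3LYP-D3(BJ)/def2-SVP in the gas phase. The blind forecast of 28.0 kcal/mol for the barrier in electronic energy above the complex of the two partners at B3LYP-D3(BJ)/def2-SVP in the gas phase came out 2.3 kcal/mol too low.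

Do the two new bonds change one after the other? In the calculation, C1-C8 reaches half of its change at 55% of the stretch of the path in which the bonds change, and C3-C4 reaches half of its change at 60% of that stretch. The blind forecast that C3-C4 would change before C1-C8 along the path has the numbers leaning against it: they put C1-C8 ahead, though not by enough on every measure for a firm call. As for the shape of the path, the forecast that the path would run in one stage holds: along the path the bonds change in one stage.

What remains of the path? Now C1-C8 and C3-C4 once more: 96% into the stretch of the path in which the bonds change, the electronic energy at B3LYP-D3(BJ)/def2-SVP in the gas phase stands at 10.5 kcal/mol above the complex of the two partners; C1-C8 is 1.64 Å long (bond order 0.89), C3-C4 is 1.73 Å long (0.84). At 96% of that stretch the path is not yet at its end: the energy there lies 6.0 kcal/mol above the minimum at the product end of the path. The step as a whole comes out with a 4.5 kcal/mol reaction energy in electronic energy between the minima at the two ends of the path at B3LYP-D3(BJ)/def2-SVP in the gas phase. On the same geometries the more reliable ωB97M-V/def2-TZVP gives this step a reaction energy of -2.5 kcal/mol. In electronic energy the step is therefore downhill, not uphill.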